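The bonds to be made and broken carry their heavy-atom labels in `CC[S:2]([CH2:5][CH3:8])=[N:4]C(=O)c1ccccc1Cl>>[CH2:8]=[CH2:5].CC[S:2][NH:4]C(=O)c1ccccc1Cl`: H8-N4 forms, while H8-C8 and C5-S2 break. The step drawn here, read from left to right, is a syn elimination of a sulfilimine over five centres, the nitrogen taking the beta hydrogen, giving an alkene and a sulfenamide. The reactant `CC[S:2]([CH2:5][CH3:8])=[N:4]C(=O)c1ccccc1Cl` has a sulfur atom, S2, with three partners as drawn: an ethyl group made up of C5 and C8, a second ethyl group, and N4, which is joined to S2 by a drawn double bond. C5 is the methylene carbon bound to S2. C8 is the methyl carbon at the end of that group, and H8 is one of its three hydrogens. N4 carries one further substituent, an acyl group, whose carbonyl carbon stands on a benzene ring. The ring carbon next to that point of attachment bears a chlorine atom. Neither side of the drawing has a formal charge. Two molecules stand on the product side. The smaller of them, `[CH2:8]=[CH2:5]`, is ethene, made of C8 and C5 with two hydrogens on each carbon. C8-C5 rises to a double bond. The other product, `CC[S:2][NH:4]C(=O)c1ccccc1Cl`, is the sulfenamide. In it, S2 has two partners, an ethyl group and N4, and the sulfur-nitrogen bond is drawn single. N4 has three partners there: S2, the former H8 and the carbonyl carbon of the acyl group. One set of geometries, optimised at B3LYP-D3(BJ)/def2-SVP, serves both levels; a reaction energy is the difference between the separate, relaxed molecules of the two sides; the energies are electronic, in the gas phase. The reaction energy of this step is 2.6 kcal/mol at M06-2X/def2-TZVP, 3.5 kcal/mol at ωB97M-V/def2-TZVP: a shift of +0.9 kcal/mol. In this class, with 95 steps counted, shifts run from +0.6 kcal/mol to +1.4 kcal/mol in eight cases of ten, with a median of +1.0 kcal/mol; this step is among those counted and lies inside that span. On a further step of the class, its reaction energy at M06-2X/def2-TZVP plus 1.0 kcal/mol stands for the one at ωB97M-V/def2-TZVP, give or take 0.4 kcal/mol, as far as that span reaches from the median; such a margin covers the move from one level to the other and says nothing of the error left at the second. On this step: 2.6 kcal/mol plus 1.0 kcal/mol gives 3.6 kcal/mol; the calculation at ωB97M-V/def2-TZVP has 3.5 kcal/mol, a gap of 0.1 kcal/mol, inside the margin; the rule aside, 0.9 kcal/mol separates the value at M06-2X/def2-TZVP from the value at ωB97M-V/def2-TZVP.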